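`[H]/N=[C:1]1\[O:14][CH2:4][C@H:2]2C[C@@H:13]12>>N=[C:1]=[CH:13]C[CH2:2][CH:4]=[O:14]` is the first reaction, and `[H]/[N:6]=[C:9]([C:15](=O)O)/[C:7](C)=[CH:8]\O>>C[C:7]([CH:8](O)[C:15](=O)O)=[C:9]=[NH:6]` is the second reaction.

Which barrier is the higher, that of the bicyclic imine opening to an open chain with an aldehyde group at its end, or that of the unsaturated imino acid whose carboxylic acid group shifts along its chain, and how does the gap between them in electronic energy compare with the gap in free energy?

The molecule of the first reaction is a bicycle. Its five-membered ring holds C1, O14, C4, C2 and C13. O14 is the ring oxygen, and it joins C1 to C4. C1 carries, outside the ring, a double bond to a nitrogen that bears a hydrogen. C4 is a methylene carbon, and H4 is one of its two hydrogens. C2 and C13 each carry one hydrogen and are joined to each other. An unlabelled methylene carbon bridges them and closes a three-membered ring. The two rings share the bond between C2 and C13.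

Three bonds break in this reaction, and one forms. C4-H4 breaks, and C2-H4 forms, which carries H4 from one carbon to its neighbour. C1-O14 breaks, and C2-C13 breaks too, which leaves neither ring standing. O14-C4 rises to a double bond, and C1-C13 rises to a double bond. At the transition state the reacting atoms form a ring of six atoms.

The product is an open chain of five carbons. The nitrogen, still bearing its hydrogen, is doubly bonded to C1, and C1 is doubly bonded to C13. Then come the unlabelled methylene carbon and C2, now a methylene carbon as well. C4 closes the chain, and with O14 it makes an aldehyde group. Two things stand here that the bicycle lacked: the aldehyde group and two double bonds in a row at the nitrogen end.

The molecule of the second reaction has no ring. Its chain runs through C9, C7 and C8. C9 carries a double bond to N6, and N6 bears a hydrogen. C9 also carries the carboxylic acid group, whose carbon is C15. C7 carries a methyl group and a double bond to C8. C8 bears one hydrogen and a hydroxyl group, which makes that end of the molecule an enol.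

One bond breaks in this reaction, and one forms. C15-C9 breaks and C15-C8 forms, which hands the whole carboxylic acid group from C9 to its place on C8. C9-C7 rises to a double bond, and C7-C8 drops to a single bond. At the transition state four of the five named atoms form a ring, and outside it lies N6-C9, a bond that is drawn double on both sides and changes only in its computed order. In the product C8 bears the hydroxyl group, the acid group and its hydrogen, and C9 stands between two double bonds, one to C7 and one to N6. The hydrogens stay where they were drawn: on N6, on C8, on the methyl group and on the oxygens of the hydroxyl and acid groups.

The drawings meet at the nitrogen. Each reaction starts from a carbon doubly bonded to a nitrogen with a hydrogen on it, and each ends with that nitrogen in a run of two double bonds. They part in the carbon framework, a fused pair of rings against an open chain with a methyl group. They part in the oxygen, a ring oxygen that ends in an aldehyde group against a hydroxyl group and an acid group that both remain. They part in what travels, a hydrogen atom in the bicycle and a carboxylic acid group in the chain.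

Read side by side, one or more of the bonds that form or break in the first reaction end at a hydrogen atom, in the second reaction none does; both start from one molecule and end as one; the two are paired because their electronic barriers lie within 5.0 kcal/mol, their heavy atoms within three, they share no molecule and are not of one class.

The level is ωB97M-V/def2-TZVP on geometries from B3LYP-D3(BJ)/def2-SVP in the gas phase throughout; each barrier is counted from the minimum at the reactant end of the path. Temperature 298.15 K; zero-point and thermal terms from a frequency calculation at B3LYP-D3(BJ)/def2-SVP.

The first reaction's barrier in kcal/mol: electronic energy 85.0; with zero-point energy 79.1; enthalpy 79.8; free energy (harmonic, 1 atm) 78.4; free energy (low modes after Grimme, 1 M) 78.4.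

The second reaction's barrier in kcal/mol: electronic energy 88.2; with zero-point energy 83.6; enthalpy 84.3; free energy (harmonic, 1 atm) 82.9; free energy (low modes after Grimme, 1 M) 82.8.

From 1 atm to 1 M neither free-energy barrier moves: in each reaction one species becomes one saddle point. What is left of the last step once the standard state is set aside, 0.0 in the first reaction and -0.1 kcal/mol in the second, is the low modes' treatment after Grimme.

The second reaction's barrier is the higher in both: by 3.2 kcal/mol in electronic energy and by 4.4 kcal/mol in free energy (low modes after Grimme, 1 M), a gap wider by 1.2 kcal/mol. Zero-point energy changes the first reaction's barrier less the second's by -1.3, the step to enthalpy by 0.0, the step to free energy by 0.0 and the last step by +0.1 kcal/mol; a plus raises the first reaction's barrier against the second's. Of the four steps zero-point energy moves the gap most; in 74 of every 100 pairs of this kind (a hydrogen at the changing bonds in one reaction alone; both from one molecule to one) chosen as this one is, computed alike, in which one step leads at all, the same step leads. With zero-point energy the first reaction's barrier changes by -5.9 and the second reaction's by -4.6 kcal/mol: the lower step is the first reaction's.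

In the drawn bicycle, C4-H4 sits on the ring carbon between O14 and C2.

As drawn, the first reaction starts with seven bonds to hydrogen, the second with seven. Above 2,500 cm-1 the first reaction has seven modes in the reactant and six at the saddle point, the second seven and seven; in both the first count equals the number of bonds to hydrogen atoms; C4-H4, the one bond to hydrogen that breaks in the first reaction, stands beside one such mode that is missing at its saddle point; the second reaction has no bond to hydrogen that breaks and keeps every such mode. The first reaction's zero-point step has -4.7 from the modes above 2,500 cm-1 and -1.2 kcal/mol from all other modes together, the second's 0.0 and -4.6 kcal/mol: the part of the modes above 2,500 cm-1 is the lower in the first reaction.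

As in 79 of 100 pairs of this kind, the reaction with a hydrogen among the atoms whose bonds form or break has the lower zero-point step; this share is counted over all pairs of the kind, and asks only which zero-point step is the lower. In the first reaction one stretch of a bond to hydrogen, a mode above 2,500 cm-1, is there in the reactant and not at the saddle point: that of the bond that breaks; its zero-point energy comes off the barrier; the modes above 2,500 cm-1 put 4.7 kcal/mol between the two zero-point steps, and all other modes together close 3.4 kcal/mol of that gap again.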